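`Clc1ccc([C:1](C2CC2)=[O+:9][BH3-:7])cc1`

On the carbon C1 of `Clc1ccc([C:1](C2CC2)=[O+:9][BH3-:7])cc1>>Clc1ccc([C@H:1](C2CC2)[O:9][BH2:7])cc1` sit a cyclopropyl ring, three carbons in all, and a phenyl ring that bears chlorine para to C1. As drawn, from left to right, this step is a hydride shift from boron to carbon in the Lewis adduct of a borane and a carbonyl compound.

What stands on the left? The molecule `[BH3-:7][O+:9]=[C:1](c1ccc(Cl)cc1)C1CC1` is a ketone whose oxygen O9 is bonded to the boron B7. C1 is drawn with a double bond to O9 and has three neighbours. O9 carries a formal positive charge and B7 a formal negative charge. B7 bears three hydrogens, H7 among them.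

What stands on the right? The molecule `[BH2:7][O:9][C@H:1](c1ccc(Cl)cc1)C1CC1` is a neutral alkoxyborane, with no formal charge on any atom. C1 now has four different neighbours: the former H7, O9, the cyclopropyl ring and the chlorophenyl ring. It is a stereocentre, drawn as one configuration. B7 has two hydrogens, and its third neighbour is O9.

Which bonds are new and which are gone? H7-C1 is a new bond on the product side. B7-H7 is lost. C1-O9 drops to a single bond.

A reaction energy is the difference between the reactant and the product, each at its lowest located minimum; the energies are electronic, in the gas phase; the geometries come from B3LYP-D3(BJ)/def2-SVP and stay the same at both levels. The reaction energy of this step is -28.7 kcal/mol at B3LYP-D3(BJ)/def2-SVP, -28.2 kcal/mol at B3LYP-D3(BJ)/def2-TZVP; that is a shift of +0.5 kcal/mol. In this class, with 253 steps counted, the shift has a median of +1.1 kcal/mol, eight of ten from +0.3 kcal/mol to +1.5 kcal/mol; this step is among those counted and lies inside that span. For a further step of this class, the reaction energy at B3LYP-D3(BJ)/def2-TZVP is estimated as the one at B3LYP-D3(BJ)/def2-SVP plus 1.1 kcal/mol, give or take 0.8 kcal/mol, that span's farthest reach from its median; it is the shift's spread that the margin measures: how near either level comes to the true value is another matter. Worked on this step, -28.7 kcal/mol plus 1.1 kcal/mol makes -27.6 kcal/mol, where B3LYP-D3(BJ)/def2-TZVP gives -28.2 kcal/mol; 0.6 kcal/mol apart, inside the margin.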